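Question: for the loss of dinitrogen from `C[C@H](Cl)C(=O)N=[N+]=[N-]`, follow the changing bonds along the computed path and say where the transition state lies, how high it stands and in what order the bonds change.

Start with the labelled reactant, `C[C@H:3](Cl)[C:5](=O)[N:2]=[N+:8]=[N-:4]`. The carbon C3 carries a methyl group, a chlorine atom and a hydrogen, and it is bonded to the carbonyl carbon C5. C5 bears the doubly bonded oxygen and is bonded to N2, the inner nitrogen of the azide group. N2 is joined to N8, drawn with a positive formal charge, and N8 is joined to the terminal N4, drawn with a negative one. The products are `C[C@H:3](Cl)[N:2]=[C:5]=O` and `[N:8]#[N:4]`. In the first of these C3 keeps its methyl group, chlorine and hydrogen, but its neighbour is now N2, and N2 is drawn with a double bond to C5, which keeps its oxygen. In the second, N8 and N4 leave as a molecule of their own.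

Comparing the two sides gives the list of changes. N2-N8 breaks. C3-C5 breaks. C3-N2 forms. C5-N2 rises to a double bond, and the link between N8 and N4 is drawn triple in the product. The substituted carbon thus moves from the carbonyl carbon to the nitrogen beside it while the outer two nitrogen atoms depart.

Three things are open. Does the path run through an intermediate? Where on the path does the energy reach its top, and how high is that top? Which of the three bonds that are made or broken changes ahead of the others?

Two conventions are needed. For the energies, what follows is electronic energy at B3LYP-D3(BJ)/def2-SVP in the gas phase wherever nothing else is named, with each barrier counted from the minimum at the reactant end of the path. For the bonds, by bond order is meant the Wiberg bond order in the IAO basis.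

As to the form of the path, the path has a single stage. The place to look at is then its top, and there the three distances around N2 and C3 tell how the atoms stand: 26% into the stretch of the path in which the bonds change, the electronic energy at B3LYP-D3(BJ)/def2-SVP in the gas phase stands at 36.2 kcal/mol above the minimum at the reactant end of the path; C3-N2 is 2.18 Å long (bond order 0.16), C3-C5 is 1.62 Å long (0.74), N2-N8 is 1.81 Å long (0.46). This top corresponds to a 36.2 kcal/mol barrier in electronic energy above the minimum at the reactant end of the path at B3LYP-D3(BJ)/def2-SVP in the gas phase. A single-point energy on the same geometries yields a 27.8 kcal/mol barrier in electronic energy above the minimum at the reactant end of the path at ωB97M-V/def2-TZVP//B3LYP-D3(BJ)/def2-SVP in the gas phase.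

On the sequence the calculation finds that along the path N2-N8 changes before C3-C5. For the new bond, along the path C3-N2 lags behind N2-N8.

What remains is the product end, where the thing to inspect is the position of C3 between C5 and N2 and the distance of the departing nitrogen: 98% into the stretch of the path in which the bonds change, the electronic energy at B3LYP-D3(BJ)/def2-SVP in the gas phase stands at 26.7 kcal/mol below the minimum at the reactant end of the path; C3-N2 is 1.50 Å long (bond order 0.92), C3-C5 is 2.10 Å long (0.06), N2-N8 is 2.71 Å long (0.01).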